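Looking at `COC(=O)C[N+:4](=[CH2:7])[O-:8].O=C/[CH:1]=[CH:6]/C(F)(F)F>>COC(=O)C[N:4]1[CH2:7][C@@H:6](C(F)(F)F)[C@H:1](C=O)[O:8]1`, the forecaster mistook the bare methylene end C7 for the more nucleophilic terminus of the dipole, which in a nitrone is the oxygen.

The step drawn here, read from left to right, is a 1,3-dipolar cycloaddition of a nitrone to an alkene.

Partner A is `[CH2:7]=[N+:4]([O-:8])CC(=O)OC`, which bears N4, C7 and O8, and partner B is `O=C/[CH:1]=[CH:6]/C(F)(F)F`, which bears C1 and C6.

Reading the drawing: C7 carries two hydrogens besides its bond to N4, N4 also carries the side chain with the ester group, and in the formal charges N4 is positive and O8 negative. In the other molecule C1 carries the formyl group and C6 carries the trifluoromethyl group. Two bonds form, C7-C6 and O8-C1, while C7-N4 and C6-C1 each drop to a single bond. The product is drawn with a five-membered ring.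

The forecaster reasoned that the aldehyde at C1 would pull density away from C6. It reasoned that the trifluoromethyl group on C6 would add inductive pull and leave C6 as the electrophilic carbon of a conjugated acceptor. On the forecaster's premise about C7, the natural first contact should then be C7 reaching toward C6, and O8 should trail behind at C1. The forecaster pictured that contact as a Michael-like approach. The forecaster expected C7-C6 to be clearly shorter than O8-C1 at the transition state. The forecaster reasoned that a reactive dipole and a strongly activated partner should meet over a low barrier. It reasoned that long forming bonds and partly disrupted pi systems would put the transition state midway, and it concluded that the structure would be central.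

Now the calculation. The saddle point is endo, with the aldehyde carbonyl group s-cis to the C6-C1 double bond and the reacting atoms in a ring of five. Take the carbon-carbon contact to begin with: the optimised structure has a C7-C6 distance of 2.05 Å at the transition state.

The forecast of 2.15 Å for C7-C6 turned out 0.10 Å too long, which counts as a hit.

On the oxygen side the same structure has an O8-C1 distance of 2.27 Å.

The forecast of 2.40 Å for O8-C1 turned out 0.13 Å too long, which counts as a hit.

For scale, the closed ring ends up with a C7-C6 distance of 1.55 Å at the product end of the path and an O8-C1 distance of 1.44 Å.

How far have the bonds come at the saddle point? Bond orders are Wiberg bond orders in the IAO basis and charges are IAO charges, at B3LYP-D3(BJ)/def2-SVP. The two new bonds stand at a bond order of 0.47 for C7-C6 at the transition state and a bond order of 0.25 for O8-C1. The bond order of C7-C6 at the transition state, 0.47, is larger than that of O8-C1, 0.25. In terms of progress, C7-C6 stands at 46% of its change in bond order at the transition state. Beside it, O8-C1 stands at 24% of its change in bond order. On average the two forming bonds stand at 35% of their change in bond order. The old framework still shows a bond order of 1.32 for C7-N4, a bond order of 1.41 for C6-C1 and a bond order of 1.29 for N4-O8. For the step as a whole the calculation has a synchronicity of 0.69 at the transition state. Along the path C7-C6 changes before O8-C1.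

The blind forecast that the transition state would be central does not hold: this is an early transition state.

What about the frontier orbitals of the two molecules? Partner A brings the HOMO of partner A at -6.3 eV at B3LYP-D3(BJ)/def2-SVP and the LUMO of partner A at -0.9 eV at B3LYP-D3(BJ)/def2-SVP. Partner B brings the HOMO of partner B at -7.7 eV at B3LYP-D3(BJ)/def2-SVP and the LUMO of partner B at -2.8 eV at B3LYP-D3(BJ)/def2-SVP. The gap from the HOMO of partner B to the LUMO of partner A at B3LYP-D3(BJ)/def2-SVP, 6.8 eV, is larger than the gap from the HOMO of partner A to the LUMO of partner B at B3LYP-D3(BJ)/def2-SVP, 3.5 eV.

Next come the energies. Unless something else is named, an energy here is an electronic energy at M06-2X/def2-TZVP on geometries from B3LYP-D3(BJ)/def2-SVP in the gas phase and a barrier is counted from the complex of the two partners. Getting both molecules into shape has a price. The electronic distortion energy of partner A at B3LYP-D3(BJ)/def2-SVP in the gas phase, 13.9 kcal/mol, is larger than that of partner B, 10.1 kcal/mol. Against that price stands an electronic interaction energy of -32.3 kcal/mol between the two distorted partners at the transition state at B3LYP-D3(BJ)/def2-SVP in the gas phase. The path has a single stage. From one end of that path to the other there is a reaction energy of -26.6 kcal/mol in electronic energy between the minima at the two ends of the path at M06-2X/def2-TZVP//B3LYP-D3(BJ)/def2-SVP in the gas phase.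

How high is the step, then? For the climb itself, one set of structures, the saddle point and the minima on both sides as optimised at B3LYP-D3(BJ)/def2-SVP, gives a barrier in electronic energy above the complex of the two partners in the gas phase of 7.1 kcal/mol at B3LYP-D3(BJ)/def2-SVP, 8.1 kcal/mol at B3LYP/6-31G(d), 11.1 kcal/mol at ωB97M-V/def2-TZVP, 8.4 kcal/mol at ωB97X-D/def2-SVP and 11.8 kcal/mol at M06-2X/def2-TZVP.

The blind forecast of 13.0 kcal/mol for the barrier in electronic energy above the complex of the two partners at M06-2X/def2-TZVP//B3LYP-D3(BJ)/def2-SVP in the gas phase turned out 1.2 kcal/mol too high, which counts as a hit.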